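`CC(=O)O/[CH:9]=[CH:2]/[CH:7]=[CH2:3].O=C1OC(=O)[CH:1]=[CH:8]1`

Notes to self on this cycloaddition. The ring in which the bonds change runs C9, C2, C7, C3, C8, C1: four carbons from the diene `C=C/C=C/OC(C)=O` and two from the anhydride `O=C1C=CC(=O)O1`. With labels the whole step is `CC(=O)O/[CH:9]=[CH:2]/[CH:7]=[CH2:3].O=C1OC(=O)[CH:1]=[CH:8]1>>CC(=O)O[C@@H:9]1[CH:2]=[CH:7][CH2:3][C@@H:8]2C(=O)OC(=O)[C@H:1]12`.

Reading the drawn structures: C3-C8 forms and C9-C1 forms, which closes a new carbocycle onto the anhydride ring. C7-C2 rises to a double bond. C3-C7 drops to a single bond, C2-C9 drops to a single bond, and C8-C1 drops to a single bond. The acetoxy group stays on C9, the anhydride carbonyls stay on C1 and C8, and the product is `CC(=O)O[C@@H]1C=CC[C@@H]2C(=O)OC(=O)[C@@H]21`. At the saddle point the reacting atoms form a ring of six atoms, and the approach is endo.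

How high is the barrier, and how much energy does the step set free? Convention for these notes: the level is B3LYP-D3(BJ)/def2-SVP in the gas phase and the energies are given in electronic energy, unless something else is named; a barrier is counted from the separated molecules. On its own geometries the calculation finds a 0.9 kcal/mol barrier in electronic energy above the separated molecules at B3LYP-D3(BJ)/def2-SVP in the gas phase. For the whole step it gives a reaction energy in electronic energy between the separate, relaxed molecules of the two sides at B3LYP-D3(BJ)/def2-SVP in the gas phase that comes to -45.9 kcal/mol.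

The saddle point and the minima on both sides are optimised once and then kept for everything that comes below. What does each of the remaining methods in my list make of this one saddle point?

Same functional name, next basis set: the result is a 6.4 kcal/mol barrier in electronic energy above the separated molecules at B3LYP-D3(BJ)/def2-TZVP//B3LYP-D3(BJ)/def2-SVP in the gas phase. As a shift, in electronic energy in the gas phase, the change from B3LYP-D3(BJ)/def2-SVP to B3LYP-D3(BJ)/def2-TZVP//B3LYP-D3(BJ)/def2-SVP raises the barrier, counted from the separated molecules, by 5.5 kcal/mol. The step as a whole has a reaction energy in electronic energy between the separate, relaxed molecules of the two sides at B3LYP-D3(BJ)/def2-TZVP//B3LYP-D3(BJ)/def2-SVP in the gas phase that comes to -36.8 kcal/mol.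

Next in my list: here comes a 5.3 kcal/mol barrier in electronic energy above the separated molecules at M06-2X/6-311+G(d,p)//B3LYP-D3(BJ)/def2-SVP in the gas phase. As a shift again, in electronic energy in the gas phase, the change from B3LYP-D3(BJ)/def2-SVP to M06-2X/6-311+G(d,p)//B3LYP-D3(BJ)/def2-SVP raises the barrier, counted from the separated molecules, by 4.3 kcal/mol. Alongside it stands a reaction energy in electronic energy between the separate, relaxed molecules of the two sides at M06-2X/6-311+G(d,p)//B3LYP-D3(BJ)/def2-SVP in the gas phase that comes to -47.7 kcal/mol.

The remaining one: computed here is an 8.3 kcal/mol barrier in electronic energy above the separated molecules at ωB97X-D/6-311+G(d,p)//B3LYP-D3(BJ)/def2-SVP in the gas phase. The step comes with a reaction energy in electronic energy between the separate, relaxed molecules of the two sides at ωB97X-D/6-311+G(d,p)//B3LYP-D3(BJ)/def2-SVP in the gas phase that comes to -48.0 kcal/mol. For the shift, in electronic energy in the gas phase, the change from B3LYP-D3(BJ)/def2-SVP to ωB97X-D/6-311+G(d,p)//B3LYP-D3(BJ)/def2-SVP raises the barrier, counted from the separated molecules, by 7.3 kcal/mol.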